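Let us put the two structures on the board, `[CH2:6]=[CH:3]/[CH:4]=[CH:7]\[C@H:5](C)NC(=O)OC` on the left and `[CH3:6]/[CH:3]=[CH:4]\[CH:7]=[C:5](\C)NC(=O)OC` on the right, and start where the forecaster started. The forecaster pictured a hydrogen travelling from one end of a five-carbon chain to the other, with the two double bonds expected to slide one position along as it goes. We can read the frame off the drawing. H5 sits on C5, the saturated carbon that also carries a methyl group and the carbamate nitrogen. C6 is the terminal methylene end of the diene. H5-C5 breaks and H5-C6 forms. In the drawn structures C5-C7 rises to a double bond and C7-C4 drops to a single bond. Likewise C4-C3 rises to a double bond and C3-C6 drops to a single bond.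

Now the forecaster's road to a barrier. The forecaster assumed a certain intrinsic cost for the unsubstituted parent chain and then looked for what should bring it down. It reasoned that the nitrogen on C5 would donate into the double bond developing there. The forecaster thought that the product, a conjugated diene with nitrogen and methyl on its inner alkene, should be the more stable side. To the forecaster, the methyl group would add a further bit of stabilisation to that alkene. The barrier was therefore expected to come in below the parent value.

For the geometry, the forecaster argued that a more stable product should put the hydrogen somewhat closer to C5 than to C6 at the saddle point. Overall it concluded that the transition state would be central.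

We turn to the calculation, geometry first. At the reactant end we have H5-C5 measuring 1.10 Å at the reactant end of the path. The optimised saddle point has H5-C5 measuring 1.44 Å at the transition state. On this breaking bond, the forecast of 1.38 Å for H5-C5 came out 0.06 Å too short, which counts as a hit. The other contact of the hydrogen comes next, and here we find H5-C6 measuring 1.45 Å. The forecast of 1.48 Å for H5-C6 came out 0.03 Å too long, which counts as a hit.

How do the energies look? One convention before we write any of them: unless something else is named, an energy here is an electronic energy at ωB97M-V/def2-TZVP on geometries from B3LYP-D3(BJ)/def2-SVP in the gas phase, and a barrier is counted from the reactant at its lowest located minimum. Across the functionals we have at hand, on the geometries optimised at B3LYP-D3(BJ)/def2-SVP, the saddle point's and those of the minima on both sides, the barrier in electronic energy above the reactant at its lowest located minimum in the gas phase comes to 34.3 kcal/mol at B3LYP-D3(BJ)/def2-SVP, 35.8 kcal/mol at B3LYP-D3(BJ)/def2-TZVP, 33.2 kcal/mol at PBE0-D3(BJ)/def2-TZVP, 38.0 kcal/mol at ωB97X-D/def2-TZVP and 38.1 kcal/mol at ωB97M-V/def2-TZVP. For the height of the climb, then, the blind forecast of 32.0 kcal/mol for the barrier in electronic energy above the reactant at its lowest located minimum at ωB97M-V/def2-TZVP//B3LYP-D3(BJ)/def2-SVP in the gas phase came out 6.1 kcal/mol too low. The medium is quickly dealt with: going from the gas phase to the SMD (solvation model based on density) continuum model of acetonitrile at B3LYP-D3(BJ)/def2-SVP, in electronic energy, moves the barrier, counted from the reactant at its lowest located minimum, by 0.3 kcal/mol, which counts as about the same. The computed balance of the two sides is a -5.2 kcal/mol reaction energy in electronic energy between the separate, relaxed molecules of the two sides at ωB97M-V/def2-TZVP//B3LYP-D3(BJ)/def2-SVP in the gas phase.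

What remains is where along the change the saddle point sits. A word on terms: by bond order is meant the Wiberg bond order in the IAO basis, by charge the IAO charge, at B3LYP-D3(BJ)/def2-SVP. For the hydrogen's two bonds the calculation finds H5-C5 with a bond order of 0.45 at the transition state and H5-C6 with a bond order of 0.45. Along the carbon chain we read C5-C7 with a bond order of 1.27, C7-C4 with a bond order of 1.51 and C4-C3 with a bond order of 1.41. Expressed as progress, on average the two forming and breaking bonds stand at 49% of their change in bond order. As to the position of the saddle point, the blind forecast that the transition state would be central holds: this is a central transition state.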